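Look first at what sits where. In `CC(C)[C:8]#[N+:4][O-:9]` an isopropyl group sits on C8, and C8 is triple-bonded to N4, which carries a formal positive charge and holds O9 with its formal negative charge. The two ends of this three-atom unit are C8 and O9: one bears a branched alkyl group and the other bears nothing at all. Now turn to `CS[C:3]#[CH:1]`: a methylthio group on C3, a lone hydrogen on C1, and a triple bond between them.

What must happen? C8 and O9 each take one carbon of the triple bond, and a five-membered ring closes. Which carbon goes to which? That is the fork. On the substituted carbon at carbon path C8-C3 and O9-C1 form, and you arrive at `CS[c:3]1[cH:1][o:9][n:4][c:8]1C(C)C`. On the substituted carbon at oxygen path C8-C1 and O9-C3 form, and you arrive at `CS[c:3]1[cH:1][c:8](C(C)C)[n:4][o:9]1`. Either way the ring holds C8, N4, O9, C1 and C3; only the sequence around it differs.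

Which would you bet on from the drawing alone? The forecaster reasoned that the sulfur lone pair would donate into the triple bond and enlarge the occupied-orbital coefficient on C1. It expected that C8 would act as the electrophilic end of the dipole and O9 as the nucleophilic end, pairing C8 with C1 and O9 with C3. The forecaster thought that forming C8-C3 would push the isopropyl group against the methylthio group, while forming C8-C1 would set it beside a bare hydrogen. The forecaster expected that the substituted carbon at oxygen path would have the lower barrier, and it guessed a figure for the gap by which that path would lie below the other.

One convention before any energy: unless something else is named, barriers are counted from the separated molecules and given in electronic energy, in the gas phase, at ωB97M-V/def2-TZVP//B3LYP-D3(BJ)/def2-SVP. The blind forecast that the substituted carbon at oxygen path would have the lower barrier does not hold: the barrier in electronic energy above the separated molecules at ωB97M-V/def2-TZVP//B3LYP-D3(BJ)/def2-SVP in the gas phase on the substituted carbon at carbon path, 12.6 kcal/mol, is lower than that on the substituted carbon at oxygen path, 14.8 kcal/mol. As for the size of the gap, the blind forecast of 3.0 kcal/mol for the gap by which the substituted carbon at oxygen path would lie below the other, both barriers taken in electronic energy above the separated molecules at ωB97M-V/def2-TZVP//B3LYP-D3(BJ)/def2-SVP in the gas phase, came out 5.2 kcal/mol too large.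

Where does that leave the two paths? In the calculation, the barrier in electronic energy above the separated molecules at ωB97M-V/def2-TZVP//B3LYP-D3(BJ)/def2-SVP in the gas phase of the substituted carbon at carbon path lies 2.2 kcal/mol below that of the substituted carbon at oxygen path. The substituted carbon at carbon path is favoured over the substituted carbon at oxygen path, of the paths computed. Treat that verdict with care: of the levels tried, only some name the same path. Look at one other level: the barrier in electronic energy above the separated molecules at B3LYP-D3(BJ)/def2-SVP in the gas phase on the substituted carbon at oxygen path, 7.9 kcal/mol, and that on the substituted carbon at carbon path, 8.1 kcal/mol, are about the same. And what does the calculation say of the products? The reaction energy in electronic energy between the separate, relaxed molecules of the two sides at ωB97M-V/def2-TZVP//B3LYP-D3(BJ)/def2-SVP in the gas phase on the substituted carbon at oxygen path, -84.2 kcal/mol, is lower than that on the substituted carbon at carbon path, -82.6 kcal/mol.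

Now to the transition states. For what comes next, the bond orders are of Wiberg's kind, in the IAO basis and the charges are IAO charges, at B3LYP-D3(BJ)/def2-SVP. In both of them the reacting atoms form a ring of five atoms. How far has each path got? The transition state is early in both paths. Take the substituted carbon at carbon path: its saddle point shows 2.29 Å for C8-C3 and 2.24 Å for O9-C1 at the transition state of the substituted carbon at carbon path. At the transition state of the substituted carbon at carbon path, C8-C3 and O9-C1 are about equally far along. The substituted carbon at oxygen path comes with 2.10 Å for C8-C1 and 2.82 Å for O9-C3 at the transition state of the substituted carbon at oxygen path.

Where does the charge sit? Start at C8, the atom with the isopropyl group: the charge on C8 at the transition state of the substituted carbon at oxygen path, 0.03 e, and that at the transition state of the substituted carbon at carbon path, 0.04 e, are about the same. Then go to O9: the charge on O9 at the transition state of the substituted carbon at oxygen path, -0.37 e, is more negative than that at the transition state of the substituted carbon at carbon path, -0.31 e. Does the charge on O9 go along with the barrier in this pair?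

In this pair the lower barrier in electronic energy above the separated molecules at ωB97M-V/def2-TZVP//B3LYP-D3(BJ)/def2-SVP in the gas phase goes with the less negative charge on O9 at the transition state.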